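I start with the drawing. The step as drawn is `CC(C)C[C:9]1=[CH:10][CH2:6][C:7](C)=[CH:2][CH2:5]1>>CC(C)C[c:9]1[cH:5][cH:2][c:7](C)[cH:6][cH:10]1.[H][H]`. The ring has six carbons and carries two groups. C9 bears the isobutyl group and C7 bears the methyl group. C5 is bonded to C9, and it holds H5. C6 is bonded to C7, and it holds H6. C5 and C6 stand across the ring from each other. That gives me the bond changes: H5-C5 breaks, C6-H6 breaks and H5-H6 forms.

The step drawn here, read from left to right, is a loss of dihydrogen from a cyclohexa-1,4-diene to an arene.

I have questions now, and I write them down before going on. How high is the saddle point of this step? Which number do I mean when I say "the barrier"? From where do I count it? Where does the step end?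

I need an energy at this point. Barriers are counted from the reactant at its lowest located minimum; unless something else is named they are given in electronic energy, in the gas phase, at ωB97M-V/def2-TZVP//B3LYP-D3(BJ)/def2-SVP. I begin with the bare electronic energy, and the climb comes out as a 50.3 kcal/mol barrier in electronic energy above the reactant at its lowest located minimum at ωB97M-V/def2-TZVP//B3LYP-D3(BJ)/def2-SVP in the gas phase. That is my reference number.

Now I take one kind of energy at a time, in order. The saddle point carries a 45.7 kcal/mol barrier in electronic energy with zero-point energy above the reactant at its lowest located minimum at ωB97M-V/def2-TZVP//B3LYP-D3(BJ)/def2-SVP in the gas phase. Next I note a 45.2 kcal/mol barrier in enthalpy above the reactant at its lowest located minimum at ωB97M-V/def2-TZVP//B3LYP-D3(BJ)/def2-SVP in the gas phase. The move to free energy comes after that. Here I write down a 46.1 kcal/mol barrier in free energy (harmonic, 1 atm) above the reactant at its lowest located minimum at ωB97M-V/def2-TZVP//B3LYP-D3(BJ)/def2-SVP in the gas phase. The low modes are the next thing to treat. Their treatment brings me to a 46.0 kcal/mol barrier in free energy (low modes after Grimme, 1 atm) above the reactant at its lowest located minimum at ωB97M-V/def2-TZVP//B3LYP-D3(BJ)/def2-SVP in the gas phase.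

That leaves the standard state. A standard state is the reference pressure or concentration to which a free energy refers each species. Moving the harmonic free energy to the other reference, I have a 46.1 kcal/mol barrier in free energy (harmonic, 1 M) above the reactant at its lowest located minimum at ωB97M-V/def2-TZVP//B3LYP-D3(BJ)/def2-SVP in the gas phase. With the low modes treated as before, I have a 46.0 kcal/mol barrier in free energy (low modes after Grimme, 1 M) above the reactant at its lowest located minimum at ωB97M-V/def2-TZVP//B3LYP-D3(BJ)/def2-SVP in the gas phase.

Then the starting point of the count. The reactant is one molecule, so there are no two partners to separate. The minimum at the reactant end of the path is a starting point of its own. Here I find a 50.3 kcal/mol barrier in electronic energy above the minimum at the reactant end of the path at ωB97M-V/def2-TZVP//B3LYP-D3(BJ)/def2-SVP in the gas phase.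

One question remains: where does the step lead? The products are the arene `Cc1ccc(CC(C)C)cc1` and dihydrogen `[H][H]`. The step shows a reaction energy of -1.2 kcal/mol in electronic energy between the minima at the two ends of the path at B3LYP-D3(BJ)/def2-SVP in the gas phase. It also shows a reaction energy of 1.4 kcal/mol in electronic energy between the minima at the two ends of the path at ωB97M-V/def2-TZVP//B3LYP-D3(BJ)/def2-SVP in the gas phase.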